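`CC(=O)[N-:6][N+:8](C)=[CH2:4].N#C[CH:9]=[CH2:3]`

The forecaster reasoned that the acetyl group next to N6 would draw off the negative charge drawn on that nitrogen. It reasoned that this would dull N6 as a nucleophile and, mistakenly, that C4 would keep the weight of the frontier orbital; in an azomethine imine the larger HOMO coefficient is on the end nitrogen, here N6. To the forecaster the cyano group should make C3 the electrophilic end of the alkene. The forecaster concluded that C4 would reach C3 readily, while the contact from N6 to C9 should stay long at the saddle point. The forecaster judged both molecules to be of middling reactivity and expected a barrier to suit. It reasoned that one bond would be partly made and the other still long, so the transition state should be central.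

What do the drawings themselves say? Here partner A is `[CH2:4]=[N+:8](C)[N-:6]C(C)=O`, which bears C4, N6 and N8, and partner B is `[CH2:3]=[CH:9]C#N`, which bears C3 and C9. In the drawing of partner A a formal negative charge sits on N6 and a formal positive charge on N8, and N8 is doubly bonded to the methylene carbon C4. In partner B the cyano group stands on C9, and C3 is the unsubstituted end of the double bond. The product `CC(=O)[N:6]1[C@@H:9](C#N)[CH2:3][CH2:4][N:8]1C` is a five-membered ring. To reach it, C4-C3 forms and N6-C9 forms, while C4-N8 drops to a single bond and C3-C9 drops to a single bond. The saddle point located has the exo shape.

The first thing a sceptic has to know is where the atoms stand at the saddle point. For the carbon-carbon contact the optimised structure has a C4-C3 distance of 2.18 Å at the transition state. On that distance, the forecast of 2.15 Å for C4-C3 was 0.03 Å too short, which counts as a hit. What of the nitrogen end? There the same structure shows an N6-C9 distance of 2.39 Å. The forecast of 2.45 Å for N6-C9 was 0.06 Å too long, which counts as a hit. For scale, the finished ring has a C4-C3 distance of 1.54 Å at the product end of the path and an N6-C9 distance of 1.47 Å.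

Does the path pause between the two closures? In the calculation the path runs in one stage, and along the path N6-C9 lags behind C4-C3.

A distance is silent on the flow of electrons, so which frontier pairing is available? Among the orbital energies, the gap from the HOMO of partner A to the LUMO of partner B at B3LYP-D3(BJ)/def2-SVP, 4.3 eV, is smaller than the gap from the HOMO of partner B to the LUMO of partner A at B3LYP-D3(BJ)/def2-SVP, 6.3 eV. How much charge has crossed by the saddle point? A convention has to be fixed beforehand: the charges are IAO charges and the bond orders are of Wiberg's kind, in the IAO basis, at B3LYP-D3(BJ)/def2-SVP. By that count partner A has given up 0.10 e of charge at the transition state.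

How high is the climb? Again the terms come beforehand: barriers are counted from the separated molecules; unless something else is named they are given in electronic energy, in the gas phase, at ωB97M-V/def2-TZVP//B3LYP-D3(BJ)/def2-SVP. What has to be paid, and what comes back? At the level of the geometry, the 13.3 kcal/mol of electronic energy to distort partner A, the 5.3 kcal/mol of electronic energy to distort partner B and the electronic interaction energy of -15.7 kcal/mol between them add up to the barrier of 2.9 kcal/mol in electronic energy above the separated molecules at B3LYP-D3(BJ)/def2-SVP in the gas phase. The single-point energy on that geometry yields a barrier of 9.3 kcal/mol in electronic energy above the separated molecules at ωB97M-V/def2-TZVP//B3LYP-D3(BJ)/def2-SVP in the gas phase. Set against this number, the blind forecast of 12.5 kcal/mol for the barrier in electronic energy above the separated molecules at ωB97M-V/def2-TZVP//B3LYP-D3(BJ)/def2-SVP in the gas phase was 3.2 kcal/mol too high. And the other side of the hill? The ring closure ends with a reaction energy in electronic energy between the separate, relaxed molecules of the two sides at ωB97M-V/def2-TZVP//B3LYP-D3(BJ)/def2-SVP in the gas phase that comes to -45.0 kcal/mol.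

One question is left: how far have the bonds come when the energy peaks? The new contacts carry a bond order of 0.37 for C4-C3 at the transition state and a bond order of 0.22 for N6-C9. The other two changing bonds stand at a bond order of 1.39 for C4-N8 and a bond order of 1.53 for C3-C9. Counted as progress, the two forming bonds have made 27% of their change in bond order on average. As to the place of the saddle point along the path, the blind forecast that the transition state would be central does not hold: the saddle point is early.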